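Start with the structure `C=C[CH2:7][CH2:4][O:1][C:5](SC)=[S:3]`. O1 carries two things: the methylene carbon C4 on one side and the thiocarbonyl carbon C5 on the other. C5 also holds a methylthio group and is double-bonded to S3. Next to C4 sits C7, which bears H7 and a vinyl group. The products are `C=C[CH:7]=[CH2:4]` and `CS[C:5](=[O:1])[SH:3]`, so the bookkeeping is plain. The H7-C7 bond breaks and the C4-O1 bond breaks. The H7-S3 bond forms. In the drawn structures C7-C4 rises to a double bond, O1-C5 rises to a double bond, and C5-S3 drops to a single bond. At the saddle point the reacting atoms form a ring of six atoms, made up of S3, C5, O1, C4, C7 and H7.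

For somebody who wants to use such a result, two questions are open. How high is the barrier for this elimination? And how much does the answer depend on the level that is named beside it?

A word on conventions comes before any energy: unless something else is named, an energy here is an electronic energy at B3LYP-D3(BJ)/def2-SVP in the gas phase, and a barrier is counted from the reactant at its lowest located minimum. The saddle point and the minima on both sides were optimised at that level, and every other level is a single point on those structures. The starting figure for the elimination is a barrier of 38.3 kcal/mol in electronic energy above the reactant at its lowest located minimum at B3LYP-D3(BJ)/def2-SVP in the gas phase. For the balance between the two sides the same calculation finds a reaction energy of 9.6 kcal/mol in electronic energy between the separate, relaxed molecules of the two sides at B3LYP-D3(BJ)/def2-SVP in the gas phase.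

Now the other levels, taken by name. With the dispersion correction left out, in electronic energy in the gas phase, the change from B3LYP-D3(BJ)/def2-SVP to B3LYP/def2-SVP//B3LYP-D3(BJ)/def2-SVP moves the barrier, counted from the reactant at its lowest located minimum, by 0.5 kcal/mol, which counts as about the same. Next come the two other basis sets. For the Pople-type one, in electronic energy in the gas phase, the change from B3LYP-D3(BJ)/def2-SVP to B3LYP-D3(BJ)/6-31G(d)//B3LYP-D3(BJ)/def2-SVP raises the barrier, counted from the reactant at its lowest located minimum, by 1.3 kcal/mol. For the triple-zeta one, in electronic energy in the gas phase, the change from B3LYP-D3(BJ)/def2-SVP to B3LYP-D3(BJ)/def2-TZVP//B3LYP-D3(BJ)/def2-SVP lowers the barrier, counted from the reactant at its lowest located minimum, by 1.5 kcal/mol. Then the two remaining levels. In one case, in electronic energy in the gas phase, the change from B3LYP-D3(BJ)/def2-SVP to M06-2X/6-31G(d)//B3LYP-D3(BJ)/def2-SVP raises the barrier, counted from the reactant at its lowest located minimum, by 9.7 kcal/mol. In the other, in electronic energy in the gas phase, the change from B3LYP-D3(BJ)/def2-SVP to ωB97X-D/def2-SVP//B3LYP-D3(BJ)/def2-SVP raises the barrier, counted from the reactant at its lowest located minimum, by 6.1 kcal/mol. What does the full set of barriers look like side by side? Computed for all six levels, keeping the structures of the saddle point and of the minima on both sides as B3LYP-D3(BJ)/def2-SVP gave them, the barrier in electronic energy above the reactant at its lowest located minimum in the gas phase is 38.3 kcal/mol at B3LYP-D3(BJ)/def2-SVP, 38.8 kcal/mol at B3LYP/def2-SVP, 39.6 kcal/mol at B3LYP-D3(BJ)/6-31G(d), 36.8 kcal/mol at B3LYP-D3(BJ)/def2-TZVP, 48.0 kcal/mol at M06-2X/6-31G(d) and 44.4 kcal/mol at ωB97X-D/def2-SVP.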